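Which bonds have to be made and broken in `C[C:9]#[N+:7][O-:1].CN(C)C(=O)[C:5]#[N:6]>>CN(C)C(=O)[c:5]1[o:1][n:7][c:9](C)[n:6]1`, and how large is its barrier?

Two bonds have to be made, C9-N6 and O1-C5. As drawn, from left to right, this step is a 1,3-dipolar cycloaddition of a nitrile oxide to a nitrile. Every pair of atoms joined on the left stays joined on the right, so no bond has to be broken outright.

Let us read the left side slowly, beginning with the nitrile oxide. It is a chain of four heavy atoms: the carbon of a methyl group, then C9, then N7, then O1. C9 and N7 share a triple bond, and N7 and O1 share a single bond. N7 carries a formal positive charge and O1 a formal negative charge, and O1 bears nothing else. So the two ends that react are C9 and O1, with N7 between them.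

Now take the nitrile. Its triple bond joins C5 and N6. N6 is a terminal atom and bears no substituent. C5 bears the carbonyl carbon of the dimethylamide group, whose nitrogen holds two methyl groups.

Next, pair the ends. The carbon end of the nitrile oxide takes the nitrogen end of the nitrile, giving C9-N6. The oxygen end takes the carbon end, giving O1-C5. Three bonds already present are drawn differently on the right. C9-N7 and N6-C5, each a triple bond on the left, stand as ring bonds there. N7-O1, a single bond on the left, is a ring bond too.

What is new in the product is a neutral ring of five atoms, O1, C5, N6, C9 and N7, with the formal charges of the nitrile oxide gone. In that ring C9 bears the methyl group, and C5 bears the dimethylamide group through its carbonyl carbon.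

B3LYP-D3(BJ)/def2-SVP for energies, geometries and harmonic frequencies alike, ideal gases at 298.15 K and 1 atm each; in this class two molecules meet at the saddle point, and barriers count from the separated molecules. From electronic to Gibbs free energy a barrier adds three changes: zero-point energy, thermal enthalpy, and entropy times minus the temperature. 8.0 kcal/mol in electronic energy, 19.9 kcal/mol in free energy: a correction of +11.9 kcal/mol. The entropy term alone comes to +11.7 kcal/mol: at the saddle point two molecules move as one unit, and free motion has turned into vibration. Four in five of 56 counted reactions of the class show a correction from +11.7 kcal/mol to +13.6 kcal/mol, median +12.7 kcal/mol; here it lies inside that range. For a further reaction of the class: its electronic barrier plus 12.7 kcal/mol, margin 1.0 kcal/mol: enough in at least four of five counted reactions. For this reaction the sum is 20.7 kcal/mol, the computed barrier 19.9 kcal/mol: a gap of 0.8 kcal/mol, inside the margin.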